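I read the groups first. The step as drawn is `C[Si:5](C)(C)[CH2:1][C:2](c1cccc(Cl)c1)=[O:7]>>C[Si:5](C)(C)[O:7][C:2](c1cccc(Cl)c1)=[CH2:1]`. Si5 carries three methyl groups and sits on C1. C1 is a methylene carbon. Its neighbour C2 holds the carbonyl oxygen O7 and a chlorophenyl ring. On the right side Si5 sits on O7. C1 and C2 now share the double bond. So Si5-O7 forms and Si5-C1 breaks. C2-O7 drops to a single bond. C1-C2 rises to a double bond. As drawn, from left to right, this step is a 1,3-shift of a silyl group from carbon to oxygen.

Now the expectations, and they are the forecaster's. The forecaster reasoned that a single transition state would be enough. It reasoned that the double bonds would reorganise as silicon moved across. The path should therefore run in one stage. The forecaster thought that silicon would expand its coordination readily. The oxygen lone pair would attack silicon and give a pentacoordinate centre. Si5-O7 should therefore form ahead of the loss of Si5-C1. The forecaster reasoned that the silicon-oxygen bond would be much stronger than the silicon-carbon bond. It expected a step that releases energy to have a central transition state. The forecaster concluded that expanding silicon would be the main cost in the barrier.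

Time to walk the path. I need the energy convention now. Energies are given in electronic energy at B3LYP-D3(BJ)/def2-SVP in the gas phase, unless something else is named, and a barrier is counted from the minimum at the reactant end of the path. I also need the meaning of bond order. Bond orders are Wiberg bond orders in the IAO basis. I fix my eyes on Si5 and its two partners, O7 and C1. At 2% of the stretch of the path in which the bonds change the electronic energy at B3LYP-D3(BJ)/def2-SVP in the gas phase is 14.5 kcal/mol above the minimum at the reactant end of the path, with Si5-O7 at 2.48 Å (bond order 0.08), Si5-C1 at 1.95 Å (0.78).

Where does the transition state lie? The transition state lies at 55% of the stretch of the path in which the bonds change. On the position of that saddle point, the blind forecast that the transition state would be central holds: judged by how far the bond changes have come at the transition state, 54% on average (under 40% early, over 60% late), the transition state is central; the per cent of the stretch says where it lies on the way, which is another measure.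

How high is it? The calculation gives a barrier in electronic energy above the minimum at the reactant end of the path at ωB97M-V/def2-TZVP//B3LYP-D3(BJ)/def2-SVP in the gas phase that comes to 30.4 kcal/mol. Beside it I set a barrier in electronic energy above the minimum at the reactant end of the path at B3LYP-D3(BJ)/def2-SVP in the gas phase that comes to 34.1 kcal/mol. The blind forecast of 33.0 kcal/mol for the barrier in electronic energy above the minimum at the reactant end of the path at B3LYP-D3(BJ)/def2-SVP in the gas phase came out 1.1 kcal/mol too low, which counts as a hit.

Next, the two bonds at Si5. How do they run along the path? Si5-O7 is half changed at 52% of the stretch of the path in which the bonds change, and Si5-C1 is half changed at 51% of that stretch. The blind forecast that Si5-O7 would change before Si5-C1 along the path stays open: the calculation does not settle it. As for the shape of the path, the forecast that the path would run in one stage holds: along the path the bonds change in one stage.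

I go back to Si5-O7 and Si5-C1 one more time. At 96% of the stretch of the path in which the bonds change the electronic energy at B3LYP-D3(BJ)/def2-SVP in the gas phase is 16.7 kcal/mol above the minimum at the reactant end of the path, with Si5-O7 at 1.77 Å (bond order 0.67), Si5-C1 at 2.75 Å (0.04). At 96% of that stretch the path is not yet at its end: the energy there lies 23.3 kcal/mol above the minimum at the product end of the path. The step has a reaction energy in electronic energy between the minima at the two ends of the path at B3LYP-D3(BJ)/def2-SVP in the gas phase that comes to -6.6 kcal/mol.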